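The forecaster's first thought would be a swap. I start from the drawing myself. The reactant is `N[N:6](O)[CH2:7][CH:2](N)[OH:9]`. C7 is a methylene carbon bonded to N6. C2 is its neighbour and bears an amino group and the hydroxyl oxygen O9. N6 itself bears an amino group and a hydroxyl group. The product is `N[N:6](O)[CH:2](N)[CH2:7][OH:9]`. Now N6 sits on C2 and O9 sits on C7. So four bonds change. C2-N6 forms. C7-O9 forms. C2-O9 breaks. C7-N6 breaks. The reacting atoms C2, C7, N6 and O9 make a ring of four atoms at the saddle point. That much I can read off.

Now the forecast. The forecaster pictured two groups crossing the same carbon-carbon bond in opposite directions. It reasoned that both migrating atoms would have to bridge the two carbons at once. Such a double migration was expected to be costly. The forecaster thought the amino group on C2 could support positive character there as the oxygen leaves. It reasoned that the lone pairs on the migrating oxygen and nitrogen would help the new bonds along. The forecaster judged N6 a poorer donor than a plain amine, so the nitrogen bridge was expected to give limited help. With no surrounding medium to favour charge separation, the barrier should stay high in the forecaster's view. The forecaster argued that reactant and product would be alike in kind, so the transition state should sit at the midpoint. From that balance it reasoned that C2-N6 and C2-O9 should be partly bonded and should have like lengths at the saddle point.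

I go to the geometry. I take the bonds at C2, one at a time. I need a starting value for the carbon-oxygen bond that breaks. The optimised reactant has C2-O9 at 1.41 Å at the reactant end of the path. At the saddle point I find C2-O9 at 2.06 Å at the transition state. On this oxygen distance, the forecast of 2.00 Å for C2-O9 is 0.06 Å shorter than the calculated value and counts as a hit.

Next the nitrogen that has to arrive at the same carbon. Its target is C2-N6 at 1.47 Å at the product end of the path. The saddle point shows C2-N6 at 2.56 Å at the transition state. The forecast of 2.05 Å for C2-N6 is 0.51 Å shorter than the calculated value.

Now the other carbon, C7. The computed structure there has C7-O9 at 1.78 Å and C7-N6 at 2.12 Å. I note one comparison between the two oxygen contacts: C7-O9 at the transition state, 1.78 Å, is shorter than C2-O9, 2.06 Å.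

Lengths alone do not tell me how much bonding is left. I need bond orders, and a convention for them: charges are IAO charges and bond orders are Wiberg bond orders in the IAO basis. I go through the four bonds. For the departing oxygen, C2-O9 has covered 75% of the way to its product bond order at the transition state. For the departing nitrogen, C7-N6 has covered 68% of the way to its product bond order. For the arriving oxygen, C7-O9 has covered 49% of the way to its product bond order. For the arriving nitrogen, C2-N6 has covered 7% of the way to its product bond order. The sequence along the path is the next question. Along the path C7-O9 changes before C2-N6, and along the path C2-N6 lags behind C2-O9. The spread between the four bonds is captured by a synchronicity of 0.71 at the transition state.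

What moves at the top? The structure has a single imaginary frequency of 699i cm-1. Within that mode, of the stretching of the four forming and breaking bonds in the imaginary mode, C7-O9 makes up 48%. Also, of the stretching of the four forming and breaking bonds in the imaginary mode, C7-N6 makes up 41%. For the contact at C2, of the stretching of the four forming and breaking bonds in the imaginary mode, C2-N6 makes up 4%.

Where does the saddle point stand between the two ends? I take the average. On average the four forming and breaking bonds stand at 50% of their change in bond order at the transition state. As to its place on the path, the blind forecast that the transition state would be central holds: this is a central transition state.

Only the energies are left. The convention comes in here: what follows is electronic energy at B3LYP-D3(BJ)/def2-SVP in the gas phase wherever nothing else is named, with each barrier counted from the minimum at the reactant end of the path. I check the balance between the two ends. The calculation gives a -1.4 kcal/mol reaction energy in electronic energy between the minima at the two ends of the path at B3LYP-D3(BJ)/def2-SVP in the gas phase. Then the climb itself. It comes out as an 83.6 kcal/mol barrier in electronic energy above the minimum at the reactant end of the path at B3LYP-D3(BJ)/def2-SVP in the gas phase. Concerning that height, the blind forecast of 52.0 kcal/mol for the barrier in electronic energy above the minimum at the reactant end of the path at B3LYP-D3(BJ)/def2-SVP in the gas phase lies 31.6 kcal/mol under the calculated value.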